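What stands on the reacting atoms as drawn? In `c1cncc([C:8]#[N+:4][N-:1][C:6]2=[C:3]([CH3:10])CCC2)c1>>c1cncc(/[CH:8]=[N:4]/[N:1]=[C:6]2/CCC[C:3]2=[CH2:10])c1`, a pyridine ring stands on C8, joined through the ring carbon meta to the ring nitrogen, and C8 carries no hydrogen in the reactant. At the other end of the chain, a methyl group, C10 with its three hydrogens, stands on C3, a member of a five-membered ring of carbon atoms.

As drawn, from left to right, this step is a [1,6] shift of hydrogen from a methyl group, cis to the dipole on the far carbon of the vinyl group, to the nitrile carbon of an N-vinyl nitrile imine, giving an azine. This shift is one of two rival steps of this nitrile imine, and this calculation does not show it to beat the other, ring closure to a 4H-pyrazole.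

What is the reactant? It is a neutral molecule with two formal charges, plus on N4 and minus on N1. C8 and N4 share a triple bond, N4 is bonded to N1, and N1 is bonded to C6. C6 and C3 are both ring atoms and share the double bond of the ring; the other three ring atoms are methylene groups.

What is the product? It has no formal charges. C8 carries the former H10 and the pyridine ring and is doubly bonded to N4. N1 is doubly bonded to C6, and the ring holds no double bond. C3 carries C10 as an exocyclic methylene group.

Which bonds change between these two structures? H10 passes from C10 to C8: H10-C10 breaks and H10-C8 forms. C10-C3 rises to a double bond, C6-N1 rises to a double bond, and C3-C6 drops to a single bond. N4-C8 is a triple bond in the reactant and a double bond in the product.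

As its zero a barrier has the reactant at its lowest located minimum; nothing was optimised in a solvent model: the gas-phase geometries are kept, and the energy in such a model is computed on them as they are; one level serves throughout, B3LYP-D3(BJ)/def2-SVP, and the energies are electronic. This step's barrier stands at 25.4 kcal/mol in the gas phase and at 25.0 kcal/mol in a conductor-like polarizable continuum model of toluene; that makes a shift of -0.4 kcal/mol. Across the 99 steps counted in this class, the shift of the barrier has -0.3 kcal/mol as its median and -0.5 kcal/mol to -0.1 kcal/mol as the span of eight in ten; this step is one of the counted; it lies within that span. Where a further step of this class comes in, take 0.3 kcal/mol off its barrier in the gas phase to estimate the one in the conductor-like model of toluene; that estimate has a margin of 0.2 kcal/mol (so far does the span reach from its median); the margin takes up the spread of the shift: how near a continuum model comes to a real solvent is another matter; the margin of this class is larger than half of its median shift (0.2 kcal/mol against 0.3 kcal/mol): in eight of ten counted steps the barrier shifts the same way, by -0.5 kcal/mol at one end and -0.1 kcal/mol at the other, so the class gives the direction and not the size. On the present step 25.4 kcal/mol less 0.3 kcal/mol comes out at 25.1 kcal/mol; the calculation in the conductor-like model of toluene gives 25.0 kcal/mol, a distance of 0.1 kcal/mol, inside the margin; with nothing taken off the gap would be 0.4 kcal/mol.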